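Which bonds change in this step, and what should I allow for on its barrier? Let us start with the drawing: `C[C:6]1=[CH:7][CH2:3][C:9](c2ncco2)=[CH:1][CH2:5]1>>C[c:6]1[cH:7][cH:3][c:9](-c2ncco2)[cH:1][cH:5]1.[H][H]`. The step drawn here, read from left to right, is a loss of dihydrogen from a cyclohexa-1,4-diene to an arene. The reacting atoms are the two methylene carbons of the six-membered ring, C3 and C5, and each bears two hydrogens. On C3, one of these is H3; on C5, one of these is H5. C3 is bonded to C7 and C9. C9 carries the oxazole ring, attached through the carbon that lies between that ring's nitrogen and oxygen, and it is double-bonded to C1. C5 is bonded to C1 and C6. C6 carries the methyl group, and it is double-bonded to C7. C7 and C1 each bear one hydrogen. In the step, H3-C3 and C5-H5 break and H3-H5 forms, which gives the dihydrogen `[H][H]`. C3-C7, C3-C9, C6-C5 and C5-C1 gain double-bond character, and the drawn double bonds C7-C6 and C1-C9 become bonds of the new benzene ring. In that ring, in the arene `C[c:6]1[cH:7][cH:3][c:9](-c2ncco2)[cH:1][cH:5]1`, C3 and C5 each bear a single hydrogen. On geometries from B3LYP-D3(BJ)/def2-SVP throughout: electronic energies in the gas phase, with barriers from the reactant at its lowest located minimum. The barrier of this step: 51.9 kcal/mol at M06-2X/def2-TZVP; 51.0 kcal/mol at ωB97M-V/def2-TZVP; the move, -0.9 kcal/mol. Its class, 100 steps computed alike, has a median of -0.8 kcal/mol for that change, with eight of ten from -1.0 kcal/mol to -0.4 kcal/mol: this step lies inside that span. Take the barrier at M06-2X/def2-TZVP of a next step computed alike and add the median of its class; the barrier at ωB97M-V/def2-TZVP should lie within 0.4 kcal/mol of that: eight of ten or more of the counted steps lay inside. With nothing added this step's barriers at M06-2X/def2-TZVP and at ωB97M-V/def2-TZVP lie 0.9 kcal/mol apart; with the median added the sum reads 51.1 kcal/mol and misses by 0.1 kcal/mol: within the allowance. This step belongs to the 100 steps counted.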